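The first reaction is `C[N:8](O)[C:9]#N.C[O:12][CH3:5]>>C[O:12][C:9]#N.C[N:8](O)[CH3:5]`, and the second reaction is `C=[CH2:13].[H]/[N:4]=[C:3](\N)[CH3:7]>>C=[CH:13][NH:4][C:3](N)=[CH2:7].[H][H]`. I read both the way I read any scheme: see what goes in on the left, see what comes out on the right, then mark the atoms that have changed partners. Nothing on either side carries a formal charge, and neither drawing holds a ring.

Take the first reaction. Two small molecules go in. One is built around nitrogen N8, which carries three groups: a methyl group, a hydroxyl group and a cyano group joined through its carbon, C9. The other is dimethyl ether, with oxygen O12 sitting between two methyl groups. One of those methyl carbons is labelled C5, and that is the one to watch.

Four bonds change. C5-O12 breaks, which takes that methyl group off the ether oxygen. N8-C9 breaks, which takes the cyano group off the nitrogen. C5-N8 forms, and the methyl group lands on the nitrogen. O12-C9 forms, and the cyano group lands on the ether oxygen. In plain terms the two molecules trade groups: a methyl goes one way, a cyano goes the other. On the right stand methyl cyanate, a cyano group on a methoxy oxygen, and a hydroxylamine whose nitrogen now holds two methyl groups beside its hydroxyl group. The rest stays put: the triple bond of the cyano group is drawn the same on both sides, the hydroxyl group stays on N8, and the other methyl group stays on O12. Every bond to hydrogen on the left is still there on the right, and the swap runs entirely through carbon, nitrogen and oxygen. At the transition state C5, N8, C9 and O12 make a ring of four atoms.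

All barriers here stand at ωB97M-V/def2-TZVP on geometries from B3LYP-D3(BJ)/def2-SVP in the gas phase; each barrier is counted from the separated molecules. Temperature 298.15 K; zero-point and thermal terms from a frequency calculation at B3LYP-D3(BJ)/def2-SVP. From electronic energy to free energy, the first reaction's barrier in kcal/mol reads 78.6 (electronic energy), 78.5 (zero-point energy added), 77.8 (enthalpy), 90.5 (free energy, harmonic, 1 atm), 88.8 (free energy, low modes after Grimme, 1 M).

Now the second reaction, which looks like a different sort of chemistry on the page. Ethene goes in with acetamidine. In ethene, C13 is one of the two alkene carbons and H13 is one of the hydrogens on it. In the amidine, C3 sits in the middle: it carries an amino group, a methyl carbon, C7, and a double bond to N4, and N4 bears one hydrogen of its own. H7 is one of the three hydrogens on C7.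

C13-H13 breaks and C7-H7 breaks, so each partner gives up one hydrogen. H7-H13 forms, and that pair leaves as a hydrogen molecule. N4-C13 forms, which ties the ethene carbon to the amidine nitrogen. C3-N4 drops to a single bond, and C7-C3 rises to a double bond, so the double bond of the amidine has moved one place along, from nitrogen onto the old methyl carbon. The double bond of ethene is drawn on both sides: it survives as a vinyl group on N4. N4 keeps its own hydrogen, and the amino group stays on C3. On the right stand one new molecule with a vinyl group on the nitrogen and a methylene end at C7, and the hydrogen molecule. At the transition state C13, H13, H7, C7, C3 and N4 make a ring of six atoms.

For the second reaction, in kcal/mol: 81.1 in electronic energy, 78.0 with zero-point energy, 76.8 as an enthalpy, 89.0 as a free energy (harmonic, 1 atm), 87.3 as a free energy (low modes after Grimme, 1 M).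

Each drawing has two separate molecules on the left of its arrow. At 298.15 K a move of the standard state from 1 atm to 1 M takes 1.9 kcal/mol (RT ln 24.46) off both free-energy barriers: two molecules become one saddle point in each reaction. The low modes' treatment after Grimme moves the first reaction's barrier by +0.2 and the second's by +0.2 kcal/mol in the last step, apart from the standard state.

Back to the two drawings, laid next to each other. Both take two molecules to two molecules, and both join atoms that began in different molecules. Both also break two bonds and form two, if the bonds that only shift in the amidine are left aside. Count the atoms other than hydrogen and the first reaction has eight, the second six. Count the bonds to hydrogen on the left and each pair of molecules has ten. In the first reaction all ten are there on the right. In the second, two have gone, and the hydrogen molecule holds one new one. The ring at the transition state holds four atoms in the first reaction and six in the second, and two of those six are hydrogens. The functional groups have nothing in common either: a cyano group, a hydroxyl group and an ether on one side, an alkene and an amidine on the other. The first reaction ends with two molecules that have each swapped one group; the second ends with the heavy atoms of both partners stitched into one molecule, and a hydrogen molecule beside it.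

Read side by side, one or more of the bonds that form or break in the second reaction end at a hydrogen atom, in the first reaction none does; both start from two molecules and end as two; the two are paired because their electronic barriers lie within 5.0 kcal/mol, their heavy atoms within three, they share no molecule and are not of one class. The second reaction's barrier is the higher by 2.5 kcal/mol in electronic energy and the lower by 1.5 kcal/mol in free energy (low modes after Grimme, 1 M): the two have changed places. Step by step, the first reaction's barrier less the second's changes by +3.0 with zero-point energy, by +0.5 on the way to enthalpy, by +0.5 on the way to free energy and by 0.0 kcal/mol in the last step: together +4.0 kcal/mol, from -2.5 kcal/mol in electronic energy to +1.5 kcal/mol in free energy (low modes after Grimme, 1 M); a plus raises the first reaction's barrier against the second's. The largest of the four parts is that of zero-point energy; that step leads in 81 of every 100 pairs of this kind (a hydrogen at the changing bonds in one reaction alone; both from two molecules to two) drawn as this one is, computed alike, in which one step leads at all. With zero-point energy the second reaction's barrier changes by -3.1 and the first reaction's by -0.1 kcal/mol: the lower step, by 3.0 kcal/mol, is the second reaction's.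

C7-H7 sits on the methyl group of the amidine, on the carbon attached to C3. Counted bond by bond, above 2,500 cm-1 the first reaction has ten modes in the two separate molecules and ten at the saddle point, the second ten and eight; in both the first count equals the number of bonds to hydrogen atoms; the second reaction has two such modes fewer at its saddle point and two bonds to hydrogen that break, C13-H13 and C7-H7; the first reaction has none fewer and none that breaks. Taking those bonds to hydrogen and then everything else, the modes above 2,500 cm-1 move the first reaction's barrier by +0.2 and the second's by -8.8 kcal/mol: the second reaction's part is the lower by 9.0 kcal/mol; all other modes together move the first's by -0.3 and the second's by +5.7 kcal/mol. For our own pair, as in 88 of 100 pairs of this kind, the reaction with a hydrogen among the atoms whose bonds form or break has the lower zero-point step; this share is counted over all pairs of the kind, and asks only which zero-point step is the lower. The modes above 2,500 cm-1 are the stretches of the bonds to hydrogen; in the second reaction the two bonds to hydrogen that break have no such stretch at the saddle point, and these stretches' zero-point energy comes off the barrier; all other modes together take back 6.0 kcal/mol of the 9.0 kcal/mol that the modes above 2,500 cm-1 put between the two zero-point steps.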